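Both paths start from a small ring and open it in the same way. The reactant, `O=C1C=C(C2OCCO2)[C@H]1F`, is a four-membered ring ketone with one carbon-carbon double bond in the ring. A five-membered ring with two oxygens hangs on it as a substituent. The labelled drawing of the reaction is `O=[C:4]1[CH:6]=[C:9](C2OCCO2)[C@H:5]1F>>O=[C:4]=[CH:6]/[C:9](C1OCCO1)=[CH:5]\F`. There C4 is the carbonyl carbon, C5 is the ring carbon that bears the fluorine and one hydrogen, C6 bears a hydrogen, and C9 bears the substituent ring. One bond is drawn to break: C4-C5, the ring bond between the carbonyl carbon and the fluorine-bearing carbon. In the same step C4-C6 rises to a double bond, C9-C5 rises to a double bond and C6-C9 drops to a single bond. The four-membered ring is gone, and what remains is an open chain with a ketene at one end and a fluorinated alkene carbon at the other.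

The second drawing, `O=[C:4]1[CH:6]=[C:9](C2OCCO2)[C@@H:5]1F>>O=[C:4]=[CH:6]/[C:9](C1OCCO1)=[CH:5]/F`, carries the same labels and the same bond changes. The two drawings differ in the handedness written at C5, so their reactants are mirror images, but either enantiomer can take either path. The two products differ in the side of the double bond between C9 and C5 on which the fluorine stands. The paths therefore go by the names of their products, the E-alkene and the Z-alkene.

With the bonds alike, the open questions concern the two saddle points and the two products. How high does each saddle point lie above the reactant? Where along the way does each one fall? Do the charges on the carbons of the breaking bond tell them apart? And how do the two products compare in energy?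

Energies enter the discussion here, and unless the sentence names something else, read every energy as electronic energy at ωB97M-V/def2-TZVP on geometries from B3LYP-D3(BJ)/def2-SVP in the gas phase and every barrier as measured from the reactant at its lowest located minimum. For the saddle points, bond orders are Wiberg bond orders in the IAO basis and charges are IAO charges, at B3LYP-D3(BJ)/def2-SVP. Position along the path comes in one clause: the transition state is central in both paths.

Now the heights of the two saddle points. From the Z-alkene path to the E-alkene path the barrier in electronic energy above the reactant at its lowest located minimum at ωB97M-V/def2-TZVP//B3LYP-D3(BJ)/def2-SVP in the gas phase goes up by 10.7 kcal/mol, from 26.3 kcal/mol to 37.0 kcal/mol. The verdict of the calculation is plain in its wording: the Z-alkene path is favoured over the E-alkene path, of the paths computed.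

The next question is whether charge separates the two saddle points at the atoms of the breaking bond. The two paths are about the same in the charge on C4 and the charge on C5, all at the transition state.

The comparison now moves from the saddle points to the ends of the two paths, where each open chain stands at its own minimum. The reaction energy in electronic energy between the reactant and the product, each at its lowest located minimum at ωB97M-V/def2-TZVP//B3LYP-D3(BJ)/def2-SVP in the gas phase on the E-alkene path, -6.0 kcal/mol, is lower than that on the Z-alkene path, -3.6 kcal/mol.

One further reading of the two saddle points comes from the method behind the geometries. The barrier in electronic energy above the reactant at its lowest located minimum at B3LYP-D3(BJ)/def2-SVP in the gas phase on the E-alkene path, 34.4 kcal/mol, is higher than that on the Z-alkene path, 23.5 kcal/mol.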